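`C/[C:2]([CH3:6])=[CH:1]/[CH:5]=[N:3]/c1cccc(Cl)c1`

Two molecules are set side by side here: `CC(C)=C/C=N/c1cccc(Cl)c1`, the 3-chlorophenyl member, and `CC(C)=C/C=N/C1CC1`, the cyclopropyl member. Their skeleton is shared. C2 bears two methyl groups, one of them C6, and is doubly bonded to C1; C1 is singly bonded to C5, and C5 is doubly bonded to N3. The varied group stands on N3 itself.

The reaction as drawn for the first member is `C/[C:2]([CH3:6])=[CH:1]/[CH:5]=[N:3]/c1cccc(Cl)c1>>C[C:2](=[CH2:6])/[CH:1]=[CH:5]\[NH:3]c1cccc(Cl)c1`, and for the second it is `C/[C:2]([CH3:6])=[CH:1]/[CH:5]=[N:3]/C1CC1>>C[C:2](=[CH2:6])/[CH:1]=[CH:5]\[NH:3]C1CC1`. In each, H6 leaves the methyl carbon C6 and arrives on N3: H6-C6 breaks and H6-N3 forms in the same step. In the drawn product, C6-C2 and C1-C5 have become double bonds, while C2-C1 and C5-N3 have become single bonds. The one change in structure therefore sits on an atom that acquires a bond.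

The forecaster reasoned that the ability of N3 to accept the hydrogen would govern the transition state. It expected the cyclopropyl group to donate electron density through its sigma framework and to make N3 more basic. The forecaster thought that the aryl ring would delocalize the nitrogen lone pair and that the meta chlorine would withdraw further. The forecaster concluded that the cyclopropyl member would have the lower barrier, by a gap that it also estimated.

Energies are given in electronic energy at ωB97M-V/def2-TZVP//B3LYP-D3(BJ)/def2-SVP in the gas phase, unless something else is named, and a barrier is counted from the reactant at its lowest located minimum. The blind forecast that the cyclopropyl member would have the lower barrier does not hold: the barrier in electronic energy above the reactant at its lowest located minimum at ωB97M-V/def2-TZVP//B3LYP-D3(BJ)/def2-SVP in the gas phase for the 3-chlorophenyl member, 29.0 kcal/mol, is lower than that for the cyclopropyl member, 32.4 kcal/mol. As for the margin, the blind forecast of 2.0 kcal/mol for the gap by which the cyclopropyl member would lie below the other, both barriers taken in electronic energy above the reactant at its lowest located minimum at ωB97M-V/def2-TZVP//B3LYP-D3(BJ)/def2-SVP in the gas phase, came out 5.4 kcal/mol too large. Between the two members themselves, the barrier in electronic energy above the reactant at its lowest located minimum at ωB97M-V/def2-TZVP//B3LYP-D3(BJ)/def2-SVP in the gas phase of the 3-chlorophenyl member lies 3.4 kcal/mol below that of the cyclopropyl member.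

What do the transition states look like? By bond order is meant the Wiberg bond order in the IAO basis, at B3LYP-D3(BJ)/def2-SVP. The bond to ask about next is H6-N3, on the atom that carries the varied group, and then H6-C6. H6-C6 and H6-N3 are about equally far along at the transition state of the 3-chlorophenyl member. Across the pair, the two members are about the same in the mean share of their change in bond order that the two forming and breaking bonds have made, the share of its change in bond order that H6-N3 has made, the share of its change in bond order that H6-C6 has made and the synchronicity, all at the transition state. For the position on the path, the transition state is central in both members.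

The end of the step comes next, with the two dienamine-type products drawn above. Here the reaction energy in electronic energy between the separate, relaxed molecules of the two sides at ωB97M-V/def2-TZVP//B3LYP-D3(BJ)/def2-SVP in the gas phase for the cyclopropyl member, 5.8 kcal/mol, is higher than that for the 3-chlorophenyl member, 2.5 kcal/mol. Finally, the barrier in electronic energy above the reactant at its lowest located minimum at B3LYP-D3(BJ)/def2-SVP in the gas phase for the 3-chlorophenyl member, 25.2 kcal/mol, is lower than that for the cyclopropyl member, 28.6 kcal/mol.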